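Here is the compound I mentioned: `Cc1c[o:4][c:1](-[c:6]2[c:3](O[CH3:7])c3c(c[cH:5]2)C(C)(C)CCC3)[c:2]1C(O)=[O:8]`. Let me walk you along it from the far end, the saturated ring. There, a quaternary carbon carries a pair of methyl groups, and a chain of methylene groups runs from it around to the aromatic ring. Structures and energies stem from a neural network potential named OrbMol v2. That saturated ring shares one edge with a benzene ring. Going around the benzene ring from the fusion, we reach C3 on one path and C5 on the other, and both lead to C6, the carbon that reaches out of the ring. C6 is joined by a single bond to C1 of a furan ring, and this bond is our hinge. The furan ring holds the ring oxygen O4, a methyl group on its far side, and a carboxylic acid whose carbonyl oxygen is O8. What happens here is a rotation around the bond linking two aromatic rings, through the flat form. Next to the axis, C3 bears a methoxy group, C5 bears a hydrogen, C2 bears an acyl carbon and O4 is bare. I also keep an eye on H7, on the methyl end of the group at C3, and on H5.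

The drawing leaves several things open. Which atoms meet on the way through? Going through the plane brings C3 past O4 and C5 past C2. Only this passage was computed, not the one that brings C3 past C2. How far do the rings turn, and what does the hinge itself do along the way? At the transition state the angle between the two ring planes comes to 4°; it is about 55° at the start and about 55° at the end. At the transition state the torsion C3-C6-C1-C2 comes to 172°. C6-C1 is 1.47 Å at all three points, and the angle C5-C6-C1 moves from 121° through 120° at the transition state to 121°. How tight do the passing groups get? Where C3 passes O4, H7···O4 closes to 2.51 Å at the transition state. At the saddle point, where C5 meets C2, H5···O8 is down to 2.05 Å. The potential was trained to match ωB97M-V with def2-TZVPD. That leaves the energies: how tall is the climb, and do the two ends sit level with each other? Barriers start from the first minimum, as gas-phase electronic energy. The passage climbs a 5.2 kcal/mol barrier. The barrier comes from a single initial conformer. End minus start comes to 0.3 kcal/mol, and the two count as level.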